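Student: If I swap the cyano group on the imidate carbon for a methylideneamino group, what does that do to the insertion of carbon monoxide?

Tutor: Begin with what the drawings show. In the cyano member the reaction is `[C-:6]#[O+:7].[H]/N=[C:1](\C#N)[O:8]C>>[H]/N=[C:1](\C#N)[C:6](=[O:7])[O:8]C`, and in the methylideneamino member it is `[C-:6]#[O+:7].[H]/N=[C:1](\N=C)[O:8]C>>[H]/N=[C:1](\N=C)[C:6](=[O:7])[O:8]C`. In both reactants C1 is doubly bonded to an imine nitrogen and carries the methoxy oxygen O8. The remaining place on C1 holds the group that varies. C1 is itself a reacting atom, and the varied group sits directly on it. Carbon monoxide brings C6 and O7. In the product C6 stands between C1 and O8 as the carbonyl carbon of a methyl ester. Three bonds change as drawn: C6-C1 forms, C6-O8 forms, C1-O8 breaks. At the saddle point C1, C6 and O8 make a ring of three atoms.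

What is open, then? How high is each barrier? How far has each of the three bonds come at the saddle point? What charge sits on the ring atoms, and where does the step finish in energy?

For the energies a convention is needed: energies are given in electronic energy at B3LYP-D3/TZVP in the gas phase, unless something else is named, and a barrier is counted from the separate reactants, each as the data set optimised it on its own. The energies are the RGD1 data set's own, at B3LYP-D3/TZVP; the set assigned each saddle point to its reaction with a trained classifier and reports no path followed from any of them at a DFT level; bond orders and charges are ours, at B3LYP-D3(BJ)/def2-SVP on the data set's geometries. The calculation finds that going from the cyano member to the methylideneamino member lowers the barrier in electronic energy at B3LYP-D3/TZVP in the gas phase (above the separate reactants, each as the data set optimised it on its own) by 2.3 kcal/mol, from 60.9 kcal/mol to 58.6 kcal/mol.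

Now the two transition states, with one definition beforehand: by bond order is meant the Wiberg bond order in the IAO basis, by charge the IAO charge, at B3LYP-D3(BJ)/def2-SVP on the data set's geometries. The group stands on C1. The new bond to C1 is C6-C1, and it is set against the other new bond. The calculation gives that at the transition state of the cyano member, C6-C1 is further along than C6-O8, and that C6-C1 is further along than C6-O8 at the transition state of the methylideneamino member. Next is the bond that C1 gives up. Here at the transition state of the cyano member, C1-O8 is further along than C6-O8, and C1-O8 is further along than C6-O8 at the transition state of the methylideneamino member. For the cyano member alone there is also this: at the transition state of the cyano member, C1-O8 is less advanced than C6-C1.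

How far have the three bonds come on average? The calculation gives that the mean share of their change in bond order that the three forming and breaking bonds have made at the transition state of the cyano member, 58%, and that at the transition state of the methylideneamino member, 58%, are about the same, and the transition state is central in both members. How evenly do they change? By the calculation, the synchronicity at the transition state of the cyano member, 0.78, is smaller than that at the transition state of the methylideneamino member, 0.84.

Where does the step finish? By the calculation, the reaction energy in electronic energy at B3LYP-D3/TZVP in the gas phase (between the molecules of the two sides, each as the data set optimised it on its own) for the cyano member, -15.8 kcal/mol, and that for the methylideneamino member, -15.4 kcal/mol, are about the same.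

The charges on the ring atoms remain. On the carbon that bears the varied group, the calculation gives that the charge on C1 at the transition state of the cyano member, 0.26 e, is more negative than that at the transition state of the methylideneamino member, 0.37 e. The oxygen shows a charge of -0.40 e on O8 at the transition state of the cyano member and a charge of -0.42 e on O8 at the transition state of the methylideneamino member. On the incoming carbon, the calculation gives that the charge on C6 at the transition state of the cyano member, 0.43 e, is more positive than that at the transition state of the methylideneamino member, 0.34 e. Which charge on C6 goes with which barrier in this pair?

In this pair the lower barrier in electronic energy at B3LYP-D3/TZVP in the gas phase goes with the less positive charge on C6 at the transition state.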